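Where on its path does the saddle point of the step `[BH3-:1][NH3+:5].COC[C:3](c1ccccc1)=[O:8]>>[BH2:1][NH2:5].COC[C@@H:3](c1ccccc1)[OH:8]` lie, and where does that place stand among the steps of its class?

H5-O8 and H1-C3 have to form, while H5-N5 and B1-H1 have to break. As drawn, from left to right, this step is a transfer of two hydrogens from an amine borane to a carbonyl group. One partner is ammonia borane, `[BH3-:1][NH3+:5]`. It is drawn with a formal negative charge on B1 and a formal positive charge on N5. B1 carries H1 and two unnamed hydrogens, and N5 carries H5 and two unnamed hydrogens. The other partner is a ketone, `COC[C:3](c1ccccc1)=[O:8]`. Its C3 is double-bonded to O8 and has two carbon neighbours: one belongs to a phenyl ring, and the other is a methylene group that carries a methoxy group. The oxygen of that methoxy group is therefore one carbon away from C3. O8 has no neighbour other than C3.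

The answer begins by following the two named hydrogens. H1 leaves B1 and ends on C3. H5 leaves N5 and ends on O8. Both transfers belong to the same step, and they take the two hydrogens from neighbouring atoms of one molecule to neighbouring atoms of the other. C3-O8 drops to a single bond. B1 and N5 remain joined, and the drawn structures show a single line between them on both sides of the arrow.

The products are `[BH2:1][NH2:5]` and `COC[C@@H:3](c1ccccc1)[OH:8]`, and neither carries a formal charge as drawn. In the first, B1 and N5 each retain two unnamed hydrogens. The second is an alcohol. Its C3 now bears the former H1, the hydroxyl group made of O8 and the former H5, the phenyl ring and the methoxy-bearing methylene group. These are four different groups, and C3 is drawn with one defined configuration. The phenyl ring and the methoxy group come through the reaction with their drawn bonds unchanged. The position of the saddle point is therefore measured on the four bonds that form or break: H5-O8, H1-C3, H5-N5 and B1-H1.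

A bond's progress is the share made of its change in Wiberg bond order from end to end of the path; the energies, electronic, in the gas phase, at B3LYP-D3(BJ)/def2-SVP, count from the complex of the two partners. The barrier comes to 13.7 kcal/mol, the reaction energy to -13.3 kcal/mol. The saddle point has H5-O8 at 1.35 Å (bond order 0.30), H1-C3 at 1.41 Å (bond order 0.39), H5-N5 at 1.15 Å (bond order 0.59) and B1-H1 at 1.36 Å (bond order 0.53). The 148 steps of its class, computed alike, have a median of 38% for how far the four forming and breaking bonds have come at the saddle point, and eight of ten lie between 34% and 40%; here it is 37% on the mean: this step lies inside that span. Up to a reaction energy of -16.1 kcal/mol, their median, these steps make up the more downhill half, with saddle points at a median of 37%; the other half at 39%: in this class the bonds have come less far at the saddle points of the more downhill steps; this step is of the less downhill half. Three classes computed alike, in the order of their median reaction energies, each with that median and with the median of how far the bonds have come at its saddle points: 39 steps of the kind a gas-phase shift of a hydrogen from oxygen to silicon within the Lewis adduct of a silylene with a single water or alcohol molecule, the second half of the insertion into the O-H bond: -55.9 kcal/mol, 60%; this step's own class, 148 steps: -16.1 kcal/mol, 38%; 34 steps of the kind a [2+2] cycloreversion of a cyclobutanone to a ketene and an alkene: +22.7 kcal/mol, 52%. In this step's class the bonds have come within 4 points of the class's median in eight of ten or more of the steps: so much to allow for on a next step of the class; less far the more downhill that next step is.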